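Student: What does this rearrangement look like at its saddle point, and how high is the barrier?

Tutor: Let me begin where a forecaster began who saw only the structures. The forecaster pictured a shift of the alkynyl carbon between two ends of a three-atom unit, with that carbon bridging both ends at the saddle point. The forecaster reasoned that a four-membered arrangement would force the breaking carbon-carbon bond and the forming carbon-oxygen bond to be long and weak together. The forecaster argued that a shift of this kind should be orbitally disfavoured, so the barrier was expected to be very high. Two things were thought to ease it. The forecaster held that the alkynyl group should migrate better than a plain alkyl group because its in-plane pi system could assist the bridging. The forecaster also thought that the amino group would raise the electron density on the oxygen and would help it reach the migrating carbon. From a bridging geometry that it judged close to symmetric, the forecaster concluded that the transition state should be central.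

Now read the drawing yourself. The reactant is `C#[C:7][CH:5](C)[C:8](N)=[O:6]` and the product is `C#[C:7][O:6]/[C:8](N)=[CH:5]\C`. C7 is the alkynyl carbon bonded to C5, and C5 also carries a methyl group and the amide carbon C8. Between reactant and product, C5-C7 breaks and C7-O6 forms. C5-C8 rises to a double bond, and C8-O6 drops to a single bond. The atoms C7, C5, C8 and O6 make up a ring of four atoms at the transition state, and no bond to hydrogen changes.

What does that ring look like? The calculation gives C7-O6 at 1.45 Å and C5-C7 at 1.93 Å at the transition state. Before we ask how much bonding those distances hold, a word on terms: by bond order is meant the Wiberg bond order in the IAO basis, by charge the IAO charge, at B3LYP-D3(BJ)/def2-SVP on the data set's geometries. The calculation then finds a C7-O6 bond order of 0.85 at the transition state and a C5-C7 bond order of 0.48. The two bonds of the amide backbone show a C5-C8 bond order of 1.21 and a C8-O6 bond order of 1.18. On how far each of the two main bonds has come: C7-O6 has made 75% of its change in bond order, and C5-C7 has made 53% of its change in bond order. Comparing these two shares, C7-O6 is further along than C5-C7 at the transition state. As an average, the two forming and breaking bonds have made 64% of their change in bond order on average at the transition state.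

Now the energies, and a convention for them: energies are given in electronic energy at B3LYP-D3/TZVP in the gas phase, unless something else is named, and a barrier is counted from the reactant as the data set optimised it on its own. The energies are the RGD1 data set's own, at B3LYP-D3/TZVP; the set assigned the saddle point to this reaction with a trained classifier and reports no path followed from it at a DFT level; bond orders and charges are ours, at B3LYP-D3(BJ)/def2-SVP on the data set's geometries. For the forward direction the calculation gives a 92.7 kcal/mol barrier in electronic energy at B3LYP-D3/TZVP in the gas phase (above the reactant as the data set optimised it on its own). Between the two sides it gives a reaction energy of 45.6 kcal/mol in electronic energy at B3LYP-D3/TZVP in the gas phase (between the molecules of the two sides, each as the data set optimised it on its own). For the way back it gives a reverse barrier of 47.1 kcal/mol in electronic energy at B3LYP-D3/TZVP in the gas phase (above the product as the data set optimised it on its own).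

That leaves the verdicts, item by item. On the height: the blind forecast of 58.0 kcal/mol for the barrier in electronic energy at B3LYP-D3/TZVP in the gas phase (above the reactant as the data set optimised it on its own) came out 34.7 kcal/mol too low. On the position of the saddle point: the blind forecast that the transition state would be central does not hold: the saddle point is late. On the forming bond: the blind forecast of 1.95 Å for C7-O6 at the transition state came out 0.50 Å too long. On the breaking bond: the forecast of 2.05 Å for C5-C7 came out 0.12 Å too long, which counts as a hit.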